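`O[c:4]1[cH:8]c[nH:7][cH:6]1`

Two bonds carry this step: C8-H8 breaks and C4-H8 forms. H8 moves from C8 to the neighbouring ring carbon C4, the one that bears the hydroxyl group. The starting material is `O[c:4]1[cH:8]c[nH:7][cH:6]1`, a five-membered ring with one nitrogen, N7, and with labels it reads `O[c:4]1[cH:8]c[nH:7][cH:6]1`. The product is drawn as `O[C@H:4]1[C-:8]=C[NH:7][CH+:6]1`. In that drawing C4 has four single bonds, C8 has given up its hydrogen and carries a formal negative charge, and C6, the carbon between C4 and N7, carries a formal positive charge. No atom leaves the molecule and none is added; the ring stays closed.

For somebody who wants to know whether such a hydrogen shift is within reach, the questions are plain. How high is the saddle point above the starting pyrrole? Where does the charge-separated product lie in energy? And how does the answer differ when the energy is taken at another level?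

A word on the bookkeeping comes before any energy: what follows is electronic energy at B3LYP-D3(BJ)/def2-SVP in the gas phase wherever nothing else is named, with each barrier counted from the minimum at the reactant end of the path. The saddle point and the minima on both sides were optimised at B3LYP-D3(BJ)/def2-SVP, and every other level is a single point on those structures.

For the shift of H8 the calculation finds a barrier in electronic energy above the minimum at the reactant end of the path at B3LYP-D3(BJ)/def2-SVP in the gas phase that comes to 82.6 kcal/mol. The product end of the path is reached with an 80.7 kcal/mol reaction energy in electronic energy between the minima at the two ends of the path at B3LYP-D3(BJ)/def2-SVP in the gas phase.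

Next comes the Minnesota level with the triple-zeta basis. Here the hydrogen shift has a barrier in electronic energy above the minimum at the reactant end of the path at M06-2X/def2-TZVP//B3LYP-D3(BJ)/def2-SVP in the gas phase that comes to 81.2 kcal/mol. Against the starting level, going from B3LYP-D3(BJ)/def2-SVP to M06-2X/def2-TZVP//B3LYP-D3(BJ)/def2-SVP, in electronic energy in the gas phase, lowers the barrier, counted from the minimum at the reactant end of the path, by 1.3 kcal/mol. The two ends of the path are separated by a 79.3 kcal/mol reaction energy in electronic energy between the minima at the two ends of the path at M06-2X/def2-TZVP//B3LYP-D3(BJ)/def2-SVP in the gas phase.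

The third level uses the same triple-zeta basis. The computed result is a barrier in electronic energy above the minimum at the reactant end of the path at ωB97M-V/def2-TZVP//B3LYP-D3(BJ)/def2-SVP in the gas phase that comes to 79.7 kcal/mol. For the product it yields a 77.2 kcal/mol reaction energy in electronic energy between the minima at the two ends of the path at ωB97M-V/def2-TZVP//B3LYP-D3(BJ)/def2-SVP in the gas phase. As for the shift, going from B3LYP-D3(BJ)/def2-SVP to ωB97M-V/def2-TZVP//B3LYP-D3(BJ)/def2-SVP, in electronic energy in the gas phase, lowers the barrier, counted from the minimum at the reactant end of the path, by 2.8 kcal/mol.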